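`[H]/N=C(\C#N)[C@@H:8]1[C-:1](C)[N@@H+:5]1C`

The bond to be broken is N5-C8, read off this drawing: `[H]/N=C(\C#N)[C@@H:8]1[C-:1](C)[N@@H+:5]1C>>[H]/N=C(C#N)/[CH:8]=[C:1](\C)[NH:5]C`. The bonds that change in this step: a carbon-nitrogen bond breaks and a carbon-carbon single bond becomes a double bond; the members of its class, steps that start from one molecule, drawn from a public data set and recomputed here, share this pattern. Of a structure only the changing bonds, and which of them have an atom in common, decide on membership; 10 non-hydrogen atoms is the largest member's size. The starting molecule is built on a three-membered ring of C1, C8 and N5. C8 carries one hydrogen and an imine carbon, and that imine carbon holds the cyano group and a nitrogen with its own hydrogen. C1 carries a methyl group and no hydrogen, and it bears the formal negative charge. N5 carries a methyl group and a hydrogen, and it bears the formal positive charge. The molecule as a whole is neutral, with both formal charges on ring atoms. N5-C8 breaks, and that opens the ring. C1-C8 rises to a double bond. The product is an open chain, free of formal charges, and what is new in it is the double bond between C1 and C8: C8 now bears the imine carbon and a hydrogen, C1 the methyl group and N5, and N5, a neutral amine nitrogen, a methyl group and a hydrogen. The new double bond stands directly on the imine carbon, so two double bonds lie next to each other in the chain. Measured from the minimum at the reactant end of the path, the two barriers share one level, B3LYP-D3(BJ)/def2-SVP in the gas phase, which also gave geometries and harmonic frequencies; in this class one molecule passes through the saddle point. The zero-point energy is the vibrational energy left at absolute zero; the saddle point's share less the starting point's is added to the electronic barrier. In electronic energy the barrier is 10.2 kcal/mol, with zero-point energy 8.7 kcal/mol: this step's correction comes to -1.5 kcal/mol. Over 74 counted steps of the class: a median correction of -1.1 kcal/mol, -1.4 kcal/mol to -0.7 kcal/mol for four in five; this step's correction lies under that range. A margin of 0.4 kcal/mol around the electronic barrier less 1.1 kcal/mol took in at least four in five of these steps: keep it for a further step. Here: 9.1 kcal/mol with the median correction, 8.7 kcal/mol by the calculation: 0.4 kcal/mol apart, inside the margin; the margin is the longer of that range's two sides from the median, so a step beyond the end nearer the median can still lie inside it.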